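The forecaster thought first of a hydrogen walking round a cyclopentadiene ring. What the drawings show is this. The reactant is `Oc1ccc([C@@H:4]2[CH:9]=[CH:7][CH:3]=[CH:6]2)cc1`, the product `Oc1ccc([C:4]2=[CH:9][CH:7]=[CH:3][CH2:6]2)cc1`. H4 starts on C4, the one saturated carbon of the five-membered ring, which also carries the hydroxyphenyl group. It ends on C6, a ring neighbour of C4. So H4-C4 breaks and H4-C6 forms, and the two double bonds of the ring are redrawn: C4-C9 rises to a double bond and C9-C7 drops to a single bond, C7-C3 rises to a double bond and C3-C6 drops to a single bond. The five ring carbons stay the same five atoms throughout.

Now the forecast, for my own later reference. The forecaster reasoned that the aryl ring is cut off from the diene in the reactant and would be conjugated with it in the product. It reasoned that the step should therefore release energy. At the saddle point C4 was expected to be taking on double-bond character already, so the aryl ring should begin to stabilise the bridging array. The forecaster argued that the ring already keeps the migrating hydrogen close to its destination, and that the hydroxy group should add a further small stabilisation. From this it expected a barrier a shade under that of the unsubstituted ring. For the geometry, the forecaster pictured H4 roughly midway between the two carbons, with both partial bonds expected to be stretched beyond a normal carbon-hydrogen bond. It reasoned that the breaking bond should be the shorter of the two. The guess for the look of the transition state was central.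

On to the computed structures, geometry before energy. The starting point is H4-C4 measuring 1.11 Å at the reactant end of the path. At the saddle point the optimised structure has H4-C4 measuring 1.29 Å at the transition state. The forecast of 1.41 Å for H4-C4 came out 0.12 Å too long, which counts as a hit. The other contact to the hydrogen appears as H4-C6 measuring 1.34 Å, on its way to H4-C6 measuring 1.11 Å at the product end of the path. For this distance, the blind forecast of 1.46 Å for H4-C6 at the transition state came out 0.12 Å too long, which counts as a hit. The saddle point carries a single imaginary frequency of 1177i cm-1. Within that mode, H4-C6 makes up 58% of the stretching of the two forming and breaking bonds in the imaginary mode, and H4-C4 makes up 42% of the stretching of the two forming and breaking bonds in the imaginary mode.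

Next question: how far has each bond come? A note on terms: by bond order is meant the Wiberg bond order in the IAO basis, by charge the IAO charge, at B3LYP-D3(BJ)/def2-SVP. The two bonds to hydrogen show up as H4-C4 with a bond order of 0.46 at the transition state and H4-C6 with a bond order of 0.41. In terms of progress, H4-C4 has covered 49% of the way to its product bond order, while H4-C6 has covered 44% of the way to its product bond order. On average the two forming and breaking bonds stand at 47% of their change in bond order. Around the ring the carbon framework has C4-C9 with a bond order of 1.30, C9-C7 with a bond order of 1.49 and C7-C3 with a bond order of 1.42, and the remaining ring bond of the set is C3-C6 with a bond order of 1.40. The calculation also finds a synchronicity of 0.94 at the transition state, and along the path the bonds change in one stage. On where the saddle point lies, the blind forecast that the transition state would be central holds: the saddle point is central.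

A quick look at the charge on the moving hydrogen: H4 with a charge of 0.15 e at the reactant end of the path becomes H4 with a charge of 0.25 e at the transition state.

Finally the energies. Convention for what comes next: energies are given in electronic energy at ωB97M-V/def2-TZVP//B3LYP-D3(BJ)/def2-SVP in the gas phase, unless something else is named, and a barrier is counted from the minimum at the reactant end of the path. Between the two ends the step has a reaction energy of -5.1 kcal/mol in electronic energy between the minima at the two ends of the path at ωB97M-V/def2-TZVP//B3LYP-D3(BJ)/def2-SVP in the gas phase. How does a surrounding medium act on the climb? For the polar one, going from the gas phase to the SMD (solvation model based on density) continuum model of acetonitrile at B3LYP-D3(BJ)/def2-SVP, in electronic energy, lowers the barrier, counted from the reactant at its lowest located minimum, by 1.7 kcal/mol. For the other, going from the gas phase to the SMD (solvation model based on density) continuum model of toluene at B3LYP-D3(BJ)/def2-SVP, in electronic energy, moves the barrier, counted from the reactant at its lowest located minimum, by 0.9 kcal/mol, which counts as about the same. Other functionals on the same structures give, for instance, a 21.1 kcal/mol barrier in electronic energy above the minimum at the reactant end of the path at PBE0-D3(BJ)/def2-TZVP//B3LYP-D3(BJ)/def2-SVP in the gas phase. Another puts it at a 23.3 kcal/mol barrier in electronic energy above the minimum at the reactant end of the path at M06-2X/6-311+G(d,p)//B3LYP-D3(BJ)/def2-SVP in the gas phase. The reference value for these notes is a 24.1 kcal/mol barrier in electronic energy above the minimum at the reactant end of the path at ωB97M-V/def2-TZVP//B3LYP-D3(BJ)/def2-SVP in the gas phase. The blind forecast of 25.0 kcal/mol for the barrier in electronic energy above the minimum at the reactant end of the path at ωB97M-V/def2-TZVP//B3LYP-D3(BJ)/def2-SVP in the gas phase came out 0.9 kcal/mol too high, which counts as a hit.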